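I start with the groups on the reacting atoms in `O=[C:9]=[C:5](F)F.FC(F)(F)O[C:7]#[C:1]C(F)(F)F>>O=[C:9]1[C:5](F)(F)[C:1](C(F)(F)F)=[C:7]1OC(F)(F)F`. C5 carries two fluorines. C9 carries the ketene oxygen, and C5-C9 is drawn as a double bond. On the alkyne, C7 carries a trifluoromethoxy group and C1 carries a trifluoromethyl group. C5-C1 forms. C9-C7 forms. C5-C9 drops to a single bond. C7-C1 is drawn triple on the left and double on the right. The product has a four-membered ring.

As drawn, from left to right, this step is a [2+2] cycloaddition of a ketene with an alkyne to a cyclobutenone.

Now the open questions. How high is the barrier of this step? Which of its several possible values am I quoting? What happens to it when I change the kind of energy, the level or the medium? And where does the step end?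

I need a convention before I quote anything: unless the sentence names something else, read every energy as electronic energy at ωB97M-V/def2-TZVP on geometries from B3LYP-D3(BJ)/def2-SVP in the gas phase and every barrier as measured from the complex of the two partners. On that footing, this saddle point has a 17.0 kcal/mol barrier above the complex of the two partners, in electronic energy at ωB97M-V/def2-TZVP//B3LYP-D3(BJ)/def2-SVP in the gas phase.

I keep the saddle point and change the kind of energy, one term at a time.

Zero-point energy is the vibrational energy a molecule keeps even in its lowest vibrational state.

With that term in the count, I get a 16.7 kcal/mol barrier above the complex of the two partners, in electronic energy with zero-point energy at ωB97M-V/def2-TZVP//B3LYP-D3(BJ)/def2-SVP in the gas phase. Enthalpy comes next, with a 15.8 kcal/mol barrier above the complex of the two partners, in enthalpy at ωB97M-V/def2-TZVP//B3LYP-D3(BJ)/def2-SVP in the gas phase. Free energy brings a 19.3 kcal/mol barrier above the complex of the two partners, in free energy (harmonic, 1 atm) at ωB97M-V/def2-TZVP//B3LYP-D3(BJ)/def2-SVP in the gas phase. I switch the treatment of the low modes and get an 18.2 kcal/mol barrier above the complex of the two partners, in free energy (low modes after Grimme, 1 atm) at ωB97M-V/def2-TZVP//B3LYP-D3(BJ)/def2-SVP in the gas phase. Now the standard state. With harmonic modes, I write down a 19.3 kcal/mol barrier above the complex of the two partners, in free energy (harmonic, 1 M) at ωB97M-V/def2-TZVP//B3LYP-D3(BJ)/def2-SVP in the gas phase. With the Grimme treatment, I write down an 18.2 kcal/mol barrier above the complex of the two partners, in free energy (low modes after Grimme, 1 M) at ωB97M-V/def2-TZVP//B3LYP-D3(BJ)/def2-SVP in the gas phase.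

Next I vary the level. The geometries stay fixed, and I go back to electronic energy.

The barrier in electronic energy above the complex of the two partners in the gas phase, always with the saddle point and the minima on both sides as optimised at B3LYP-D3(BJ)/def2-SVP, comes to 14.0 kcal/mol at B3LYP-D3(BJ)/def2-SVP, 12.0 kcal/mol at B3LYP-D3(BJ)/6-31G(d), 11.7 kcal/mol at PBE0-D3(BJ)/def2-TZVP, 17.2 kcal/mol at ωB97X-D/6-311+G(d,p) and 17.0 kcal/mol at ωB97M-V/def2-TZVP.

I take each shift against the level of the geometries in turn.

Going from B3LYP-D3(BJ)/def2-SVP to B3LYP-D3(BJ)/6-31G(d)//B3LYP-D3(BJ)/def2-SVP, in electronic energy in the gas phase, lowers the barrier, counted from the complex of the two partners, by 2.0 kcal/mol. Then, going from B3LYP-D3(BJ)/def2-SVP to PBE0-D3(BJ)/def2-TZVP//B3LYP-D3(BJ)/def2-SVP, in electronic energy in the gas phase, lowers the barrier, counted from the complex of the two partners, by 2.3 kcal/mol. Then, going from B3LYP-D3(BJ)/def2-SVP to ωB97X-D/6-311+G(d,p)//B3LYP-D3(BJ)/def2-SVP, in electronic energy in the gas phase, raises the barrier, counted from the complex of the two partners, by 3.2 kcal/mol.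

The medium is my final variable, and I take the four continuum models one at a time.

For the first, the barrier, counted from the complex of the two partners, moves by 0.5 kcal/mol on the way from the gas phase into a conductor-like polarizable continuum model of acetonitrile, at B3LYP-D3(BJ)/def2-SVP, in electronic energy: the two values count as about the same. For the second, the barrier, counted from the complex of the two partners, moves by 0.9 kcal/mol on the way from the gas phase into the SMD (solvation model based on density) continuum model of acetonitrile, at B3LYP-D3(BJ)/def2-SVP, in electronic energy: the two values count as about the same. For the third, the barrier, counted from the complex of the two partners, moves by 0.3 kcal/mol on the way from the gas phase into a conductor-like polarizable continuum model of toluene, at B3LYP-D3(BJ)/def2-SVP, in electronic energy: the two values count as about the same. For the fourth, the barrier, counted from the complex of the two partners, moves by 0.6 kcal/mol on the way from the gas phase into the SMD (solvation model based on density) continuum model of toluene, at B3LYP-D3(BJ)/def2-SVP, in electronic energy: the two values count as about the same.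

That leaves the end of the step, where the four-membered ring stands closed.

The path ends with a reaction energy of -76.4 kcal/mol between the minima at the two ends of the path, in electronic energy at B3LYP-D3(BJ)/def2-SVP in the gas phase.

The step ends with a reaction energy of -78.5 kcal/mol between the minima at the two ends of the path, in electronic energy at ωB97M-V/def2-TZVP//B3LYP-D3(BJ)/def2-SVP in the gas phase.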